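`C[C@:7]1(c2ccc(Cl)cc2)[CH2:1][CH:4]=[N:5]1>>C/[C:7](c1ccc(Cl)cc1)=[N:5]\[CH:4]=[CH2:1]`

`C[C@@:7]1(c2ccncc2)[CH2:1][CH:4]=[N:5]1>>C/[C:7](c1ccncc1)=[N:5]\[CH:4]=[CH2:1]`

Each of the two reactions drawn here, read from left to right, is a four-electron ring opening of a 1-azetine.

The one group that differs between the two structures is the aromatic ring on C7: the 4-chlorophenyl member carries a 4-chlorophenyl group there, the 4-pyridyl member a 4-pyridyl group. In the 4-chlorophenyl member a chlorine atom stands on the ring carbon opposite the point of attachment; in the 4-pyridyl member a ring nitrogen occupies that position. Each reactant is a four-membered ring with one nitrogen in it and one double bond. Its atoms run C7, C1, C4, N5 and back to C7: C1 is a methylene carbon, C4 carries one hydrogen and is double-bonded to N5, and C7 is a saturated carbon that also bears a methyl group. The bond changes are the same in both members. C1-C7 breaks and the ring opens. C1-C4 rises to a double bond, N5-C7 rises to a double bond, and C4-N5 drops to a single bond. The varied group sits directly on C7, an atom that loses a bond. Each product is an open chain: an imine with C7 as its carbon and a vinyl group on N5.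

The barriers are given in electronic energy, in the gas phase; two barriers that lie 1.0 kcal/mol or less apart count as too close to call; a barrier means, for both members, the height above the reactant at its lowest located minimum; the energies at both levels rest on the geometries optimised at B3LYP-D3(BJ)/def2-SVP.

At B3LYP-D3(BJ)/def2-SVP the calculation gives 30.3 kcal/mol for the 4-chlorophenyl member and 31.6 kcal/mol for the 4-pyridyl member; between the two lies a gap of 1.3 kcal/mol, the 4-chlorophenyl member being the lower.

The 4-chlorophenyl member's barrier stands at 29.0 kcal/mol and the 4-pyridyl member's at 30.3 kcal/mol at B3LYP-D3(BJ)/def2-TZVP; the gap is 1.3 kcal/mol, and the lower barrier is the 4-chlorophenyl member's.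

The 4-chlorophenyl member's barrier moves by -1.3 kcal/mol from B3LYP-D3(BJ)/def2-SVP to B3LYP-D3(BJ)/def2-TZVP, the 4-pyridyl member's by -1.3 kcal/mol: taken as the 4-pyridyl member's barrier less the 4-chlorophenyl member's, the gap is +1.3 kcal/mol before the change and after, the same to the tenth.

Taking the counted pairs of the class together, 399 pairs of 336 reactions, barriers move by 1.3 kcal/mol in the median, gaps by 0.3 kcal/mol, each taken without its sign; in eight of ten pairs the gap moves by 1.0 kcal/mol at most; where the gap is called at B3LYP-D3(BJ)/def2-SVP, in 266 pairs, the order holds at B3LYP-D3(BJ)/def2-TZVP in 243, turns in none and is too close to call in 23; this pair is among those counted.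

With a further pair of the class in view, the gap at B3LYP-D3(BJ)/def2-TZVP is usually found within 1.0 kcal/mol of the gap at B3LYP-D3(BJ)/def2-SVP; the barriers themselves move at least twice as far: 1.3 kcal/mol in the median against 0.3 kcal/mol; none of these numbers says how accurate either level is.

This pair's gap moves by 0.0 kcal/mol, within the allowance of 1.0 kcal/mol; and the order stands: the lower barrier is the 4-chlorophenyl member's at B3LYP-D3(BJ)/def2-SVP and at B3LYP-D3(BJ)/def2-TZVP.

How often such an estimate holds was counted on some computed cases of the class; for further cases it may hold less often.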